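`C/[N+:7]([CH2-:6])=[CH:4]\C#N.CN(C)C(=O)[CH:5]=[CH2:3]>>CN(C)C(=O)[C@H:5]1[CH2:6][N:7](C)[C@H:4](C#N)[CH2:3]1`

`C/[N+:7]([CH2-:6])=[CH:4]\C#N.C[CH:5]=[CH2:3]>>C[N:7]1[CH2:6][C@@H:5](C)[CH2:3][C@@H:4]1C#N`

Taken from left to right as drawn, each of the two reactions is a 1,3-dipolar cycloaddition of an azomethine ylide to an alkene.

The single change between the two reactions is the group on C5: the dimethylcarbamoyl member carries a dimethylcarbamoyl group there, the methyl member a methyl group. The left-hand side of each reaction holds two separate molecules. One is the same azomethine ylide in both members. Its three-atom chain runs from the methylene carbon C6, with a formal negative charge, through N7, with a formal positive charge and a methyl group, to C4, which bears the cyano group and is joined to N7 by a double bond. The other molecule is an alkene, with the double bond C3-C5 between the methylene end C3 and the substituted carbon C5. The right-hand side of each reaction holds one molecule, a neutral five-membered ring of N7, C6, C5, C3 and C4. It has two bonds that the left-hand side lacks: C4-C3 and C6-C5. C3-C5 drops to a single bond, the double bond at N7 is gone, and so are both formal charges. On each side the changed group is bonded directly to C5, an atom whose bonds change: on the left-hand side C5 is an alkene carbon, on the right-hand side the ring carbon that holds the new bond C6-C5.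

At neither level is a structure relaxed again: reactants and products stand as optimised at B3LYP-D3(BJ)/def2-SVP; a reaction energy is, for both members, the difference between the separate, relaxed molecules of the two sides, left-hand side subtracted from right-hand side; two reaction energies within 1.0 kcal/mol of each other are too close to call; otherwise the more negative one is named as the lower; the reaction energies compared are electronic ones, for the gas phase. At B3LYP/def2-SVP the dimethylcarbamoyl member shows a reaction energy of -50.7 kcal/mol, the methyl member one of -50.6 kcal/mol: a difference of 0.1 kcal/mol, too close to call. At B3LYP-D3(BJ)/def2-SVP the reaction energy of the dimethylcarbamoyl member is -58.7 kcal/mol and that of the methyl member -56.7 kcal/mol, so that the dimethylcarbamoyl member lies 2.0 kcal/mol lower. Run the methyl member's reaction forwards and the dimethylcarbamoyl member's backwards, on paper: the energy of that exchange is the methyl member's reaction energy less the dimethylcarbamoyl member's. On going from B3LYP/def2-SVP to B3LYP-D3(BJ)/def2-SVP the reaction energy of the dimethylcarbamoyl member shifts by -8.0 kcal/mol, the one of the methyl member by -6.1 kcal/mol; that takes the difference from +0.1 kcal/mol to +2.0 kcal/mol: a change of 1.9 kcal/mol. In this class, where 381 pairs of 354 reactions are counted, signs aside, the median is 7.8 kcal/mol for a reaction energy's shift and 0.7 kcal/mol for a difference's change, and 1.3 kcal/mol bounds the change in eight pairs out of ten; ranking is possible at B3LYP/def2-SVP for 302 pairs: at B3LYP-D3(BJ)/def2-SVP the ranking comes out the same in 269, opposite in 2, too close to call in 31; this pair is one of the pairs counted for the class. Looking ahead to the next pair of this class, estimate the difference at B3LYP-D3(BJ)/def2-SVP by the one at B3LYP/def2-SVP; eight times out of ten the two lie within 1.3 kcal/mol; of the 302 ranked pairs the ranking survives in 269; a difference changes by 0.7 kcal/mol in the median, a reaction energy on its own shifts by 7.8 kcal/mol: at least twice as much; what is measured is the change of level, not the error of either level. The rule, applied to this pair, misses by 1.9 kcal/mol, outside the 1.3 kcal/mol allowed; at B3LYP/def2-SVP no lower member can be named, while at B3LYP-D3(BJ)/def2-SVP the dimethylcarbamoyl member lies lower.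

How often such an estimate holds was counted on some computed cases of the class; for further cases it may hold less often.

On the same geometries the more reliable ωB97M-V/def2-TZVP gives reaction energies of -66.6 kcal/mol for the dimethylcarbamoyl member and -64.1 kcal/mol for the methyl member.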